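`CC1=[N:6][CH2:4][CH2:5]O1`

The bonds to be made and broken, C5-H4, C4-H4 and C4-C5, are read off the reaction `CC1=[N:6][CH2:4][CH2:5]O1>>CC(O[CH3:5])=[N+:6]=[CH-:4]`. In this step, as in every member of its class, a carbon-hydrogen bond forms, a carbon-carbon bond breaks, a carbon-hydrogen bond breaks and a carbon-nitrogen single bond becomes a double bond; the members are steps that start from one molecule, all from two public data sets and recomputed here. The class takes in which changing bonds share an atom and leaves out all else in a structure; in size the members go up to 10 non-hydrogen atoms. The reactant is an oxazoline, a five-membered ring of one oxygen, one nitrogen and three carbons. The ring carbon between oxygen and nitrogen bears a methyl group and is double-bonded to N6. N6 has a single bond to C4, and C5 is attached to the ring oxygen. C4 and C5 are both methylene carbons, neighbours in the ring, and H4 is one of the two hydrogens on C4. H4 moves from C4 to C5 as C4-H4 breaks and C5-H4 forms. C4-C5 breaks in the same step, which opens the ring, and N6-C4 rises to a double bond. At the saddle point H4, C4 and C5 form a three-membered ring, and N6 lies outside it. The product is an open chain. C5 is now the carbon of a methoxy group, with three hydrogens. C4 is a terminal carbon with one hydrogen and a formal negative charge. N6 carries a formal positive charge and two double bonds, one to C4 and one to the carbon bearing the methyl and methoxy groups. On geometries from B3LYP-D3(BJ)/def2-SVP throughout: electronic energies in the gas phase, with barriers from the minimum at the reactant end of the path. Between B3LYP-D3(BJ)/def2-SVP and ωB97M-V/def2-TZVP this step's barrier moves by +10.9 kcal/mol: from 75.7 kcal/mol to 86.6 kcal/mol. Among the 94 steps of its class computed alike the median move is +5.3 kcal/mol; between +0.8 kcal/mol and +9.3 kcal/mol lie eight of ten: this step lies over the upper end of that span. For a next step of this class computed alike: add the class's median to the barrier at B3LYP-D3(BJ)/def2-SVP and allow for 4.5 kcal/mol: in eight of ten or more of these steps the sum lay that near the barrier at ωB97M-V/def2-TZVP. With nothing added this step's barriers at B3LYP-D3(BJ)/def2-SVP and at ωB97M-V/def2-TZVP lie 10.9 kcal/mol apart; with the median added the sum reads 81.0 kcal/mol and misses by 5.6 kcal/mol: outside the allowance. This step is itself among the 94 steps counted.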